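Start with the drawing, as you would at the bench with a pencil: `C[N+:1](=[CH2:8])[CH2-:4].c1ccc([C:3]#[CH:7])nc1>>C[N:1]1[CH2:8][CH:7]=[C:3](c2ccccn2)[CH2:4]1`. The azomethine ylide `[CH2:8]=[N+:1]([CH2-:4])C` has a methyl group on N1 and two bare methylene ends, C8 and C4. The alkyne `[CH:7]#[C:3]c1ccccn1` is terminal: C7 carries only a hydrogen, and C3 carries the pyridine ring, joined through the ring carbon next to the ring nitrogen. Two bonds form, C8-C7 and C4-C3, and a five-membered ring closes around N1. The other alkyne is `[CH:7]#[C:3]c1ccc(F)cc1`, with a benzene ring on C3 and a fluorine on the ring position opposite the alkyne. That swap is the whole change. The ylide stays the same, the bonds being made stay the same, and the varied group stands directly on C3, an atom that gains a bond.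

From the structures the forecaster reasoned that the filled orbital of the ylide would feed the empty orbital of the alkyne. It reasoned that the barrier would drop as the aryl group lowered that empty orbital. The forecaster judged the pyridine ring a stronger pi acceptor than a benzene ring. The forecaster thought the fluorine would do little to the alkyne, with its inductive pull and its lone pairs working against each other. It expected the 2-pyridyl member to have the lower barrier, and it guessed a size for the gap too.

Barriers are counted from the separated molecules; unless something else is named they are given in electronic energy, in the gas phase, at ωB97M-V/def2-TZVP//B3LYP-D3(BJ)/def2-SVP. On the order of the two members: the blind forecast that the 2-pyridyl member would have the lower barrier holds: the barrier in electronic energy above the separated molecules at ωB97M-V/def2-TZVP//B3LYP-D3(BJ)/def2-SVP in the gas phase for the 4-fluorophenyl member, -0.2 kcal/mol, is higher than that for the 2-pyridyl member, -2.4 kcal/mol. The blind forecast of 2.5 kcal/mol for the gap by which the 2-pyridyl member would lie below the other, both barriers taken in electronic energy above the separated molecules at ωB97M-V/def2-TZVP//B3LYP-D3(BJ)/def2-SVP in the gas phase, came out 0.3 kcal/mol too large, which counts as a hit. Stated on its own, the barrier in electronic energy above the separated molecules at ωB97M-V/def2-TZVP//B3LYP-D3(BJ)/def2-SVP in the gas phase of the 2-pyridyl member lies 2.2 kcal/mol below that of the 4-fluorophenyl member.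

Now to the transition states, where the reacting atoms form a ring of five. The changed group stands on C3. The next bond to ask about is C4-C3. C4-C3 at the transition state of the 2-pyridyl member, 2.69 Å, is longer than that bond at the transition state of the 4-fluorophenyl member, 2.64 Å. Now set the two new bonds of each member against each other, beginning with the pyridine case: C4-C3 at the transition state of the 2-pyridyl member, 2.69 Å, is longer than C8-C7, 2.43 Å. The fluorinated case reads across the same way: C4-C3 at the transition state of the 4-fluorophenyl member, 2.64 Å, is longer than C8-C7, 2.46 Å.

What about the four carbons that take part? Bond orders are Wiberg bond orders in the IAO basis and charges are IAO charges, at B3LYP-D3(BJ)/def2-SVP. The two members are about the same in the charge on C8, the charge on C4, the charge on C7 and the charge on C3, all at the transition state. The transition state is early in both members.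

Where does the step end? The 2-pyridyl product is `C[N:1]1[CH2:8][CH:7]=[C:3](c2ccccn2)[CH2:4]1`, a ring with a double bond between C7 and C3 and the pyridine ring still on C3. The reaction energy in electronic energy between the separate, relaxed molecules of the two sides at ωB97M-V/def2-TZVP//B3LYP-D3(BJ)/def2-SVP in the gas phase for the 2-pyridyl member, -90.7 kcal/mol, is lower than that for the 4-fluorophenyl member, -87.3 kcal/mol. One more pair of barrier values stands beside the earlier ones: the barrier in electronic energy above the separated molecules at B3LYP-D3(BJ)/def2-SVP in the gas phase for the 4-fluorophenyl member, -3.4 kcal/mol, is higher than that for the 2-pyridyl member, -6.7 kcal/mol.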